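The question is how high the barrier of the step `[N-:6]=[N+:8]=[O:1].Clc1ccccc1C[C:5]#[CH:4]>>Clc1ccccc1C[c:5]1[o:1][n:8][n:6][cH:4]1` stands, how long its two forming bonds are at the transition state, and where on the path that transition state lies.

The forecaster could see the structures, the bonds that change, the level, the medium and the question, and it could see no number from the calculation. The step drawn here, read from left to right, is a 1,3-dipolar cycloaddition of nitrous oxide to an alkyne. Partner A is `[N-:6]=[N+:8]=[O:1]`, which bears O1, N6 and N8, and partner B is `[CH:4]#[C:5]Cc1ccccc1Cl`, which bears C4 and C5. In the drawing, O1 is bound to N8 and N8 to N6, which puts N8 in the middle of a chain of three atoms. C4 carries the terminal hydrogen of the alkyne. C5 carries the methylene group that links it to the chlorinated benzene ring. O1-C5 and N6-C4 form, and the drawn product has a ring of five atoms: C5, O1, N8, N6 and C4.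

The forecaster reasoned that nitrous oxide would be a reluctant dipole with low frontier orbitals and a tightly bound pi system. It reasoned that an alkyne would be a poorer partner than an alkene because bending a triple bond should cost more. The forecaster judged the group on C5 to be a spectator in electronic terms. The forecaster concluded that these costs would all be paid in the barrier above the complex.

The two forming bonds were expected to differ. The forecaster took N6 to be the more nucleophilic end of the dipole and C4 the more electrophilic site, so that N6-C4 should be the more advanced bond, but that premise is probably mistaken: the terminal nitrogen is normally the electrophilic end of nitrous oxide, and the terminal carbon the more nucleophilic end of such an alkyne. The oxygen was thought to be poor at forming a new bond, so O1-C5 should be the longer of the two. The forecaster assumed a reaction only modestly exothermic, so the transition state should fall in the middle of the path.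

The calculation now takes these points one at a time. Along the path the bonds change in one stage. The saddle point has a single imaginary frequency of 489i cm-1. Of the stretching of the two forming bonds in the imaginary mode, O1-C5 makes up 37%, and of the stretching of the two forming bonds in the imaginary mode, N6-C4 makes up 63%.

For the height of the barrier, unless something else is named, barriers are counted from the complex of the two partners and given in electronic energy, in the gas phase, at ωB97M-V/def2-TZVP//B3LYP-D3(BJ)/def2-SVP. The medium enters through two continuum models. Going from the gas phase to the SMD (solvation model based on density) continuum model of acetonitrile at B3LYP-D3(BJ)/def2-SVP, in electronic energy, moves the barrier, counted from the separated molecules, by 0.1 kcal/mol: the two values count as about the same. Going from the gas phase to the SMD (solvation model based on density) continuum model of toluene at B3LYP-D3(BJ)/def2-SVP, in electronic energy, moves the barrier, counted from the separated molecules, by 0.2 kcal/mol: the two values count as about the same. Next come the functionals. The barrier in electronic energy above the complex of the two partners in the gas phase, always with the saddle point and the minima on both sides as optimised at B3LYP-D3(BJ)/def2-SVP, comes to 26.7 kcal/mol at B3LYP-D3(BJ)/def2-SVP, 28.1 kcal/mol at B3LYP-D3(BJ)/def2-TZVP, 32.0 kcal/mol at M06-2X/6-311+G(d,p), 27.5 kcal/mol at PBE0-D3(BJ)/def2-TZVP and 30.7 kcal/mol at ωB97M-V/def2-TZVP. The blind forecast of 28.0 kcal/mol for the barrier in electronic energy above the complex of the two partners at ωB97M-V/def2-TZVP//B3LYP-D3(BJ)/def2-SVP in the gas phase proved 2.7 kcal/mol too low. Over the whole step the calculation gives a reaction energy of -44.7 kcal/mol at ωB97M-V/def2-TZVP//B3LYP-D3(BJ)/def2-SVP in the gas phase, in electronic energy, between the minima at the two ends of the path. At this level the step is more exothermic than the forecaster assumed.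

The geometry of the saddle point comes next. The optimised structure has O1-C5 measuring 2.17 Å at the transition state. The forecast of 2.35 Å for O1-C5 proved 0.18 Å too long. The second forming bond appears as N6-C4 measuring 2.02 Å. The forecast of 2.15 Å for N6-C4 proved 0.13 Å too long, which counts as a hit. For comparison, the path ends with O1-C5 measuring 1.33 Å at the product end of the path and N6-C4 measuring 1.37 Å.

For what follows, by bond order is meant the Wiberg bond order in the IAO basis, by charge the IAO charge, at B3LYP-D3(BJ)/def2-SVP. The bond order of O1-C5 at the transition state, 0.26, is smaller than that of N6-C4, 0.39. Among the bonds already present, the saddle point has O1-N8 with a bond order of 1.43 at the transition state, N8-N6 with a bond order of 2.12 and C5-C4 with a bond order of 2.48. The two forming bonds show a synchronicity of 0.82 at the transition state.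

The flow of charge between the two molecules is the next item. Partner B has given up 0.11 e of charge at the transition state, and partner A has taken up 0.11 e of charge at the transition state. At the oxygen end of the dipole the path leads from -0.30 e on O1 at the reactant end of the path to -0.29 e on O1 at the transition state. At the carbon that meets this oxygen it leads from -0.02 e on C5 at the reactant end of the path to 0.03 e on C5 at the transition state. Turning to the orbitals, the gap from the HOMO of partner A to the LUMO of partner B at B3LYP-D3(BJ)/def2-SVP, 8.7 eV, is larger than the gap from the HOMO of partner B to the LUMO of partner A at B3LYP-D3(BJ)/def2-SVP, 6.3 eV.

What remains is the distance covered at the saddle point. O1-C5 stands at 22% of its change in bond order at the transition state, and N6-C4 stands at 31% of its change in bond order. On average the two forming bonds stand at 26% of their change in bond order. On the place of the saddle point along the path, the blind forecast that the transition state would be central does not hold: the transition state is early.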